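The ethoxy member: `Clc1ccc([C:1]#[N+:8][S-:7])cc1.CCO[C:6]#[CH:3]>>CCO[c:6]1[s:7][n:8][c:1](-c2ccc(Cl)cc2)[cH:3]1`. The methyl member: `Clc1ccc([C:1]#[N+:8][S-:7])cc1.C[C:6]#[CH:3]>>C[c:6]1[s:7][n:8][c:1](-c2ccc(Cl)cc2)[cH:3]1`. The pair shown is made of two reactions of a single class: each time, from left to right as drawn, a 1,3-dipolar cycloaddition of a nitrile sulfide to an alkyne. Both members have the same nitrile sulfide on the left-hand side, built on the chain C1-N8-S7. C1 carries a benzene ring with a chlorine atom para to it, C1-N8 is drawn as a triple bond, N8 bears a formal positive charge and S7 a formal negative charge. The partner in each member is a terminal alkyne with the triple bond C3-C6, and C3 carries one hydrogen atom. The right-hand side of each member is a single molecule with a five-membered ring, running S7, N8, C1, C3, C6 and back to S7. Two bonds form: C1-C3, between the nitrile sulfide carbon and the hydrogen-bearing alkyne carbon, and S7-C6, between the sulfur and the other alkyne carbon. The triple bonds C1-N8 and C3-C6 are gone; each of these atom pairs is now joined by a bond of the ring. The two formal charges are gone as well. The one group that is changed stands on C6: an ethoxy group, bound through its oxygen atom, in the ethoxy member, and a methyl group in the methyl member. On the left-hand side it sits directly on the alkyne carbon C6, an atom whose bonds change. On the right-hand side it sits on the ring carbon C6, directly on an atom of the new bond S7-C6 and next to C3, an atom of the new bond C1-C3. The four numbers rest on the structures optimised at B3LYP-D3(BJ)/def2-SVP, on which the harmonic frequencies are computed at the same level; right-hand side less left-hand side, taken between the separate, relaxed molecules of the two sides: that is either member's reaction energy; which member has the lower, that is the more negative, reaction energy is said only for differences above 1.0 kcal/mol; what is compared throughout is the reaction energy at B3LYP-D3(BJ)/def2-SVP in the gas phase; free energy is meant at 298.15 K, with each molecule as an ideal gas at 1 atm; a product that is one molecule has less free motion than the two reactants had, and only the free energy counts that loss of entropy. In electronic energy the ethoxy member shows a reaction energy of -86.8 kcal/mol, the methyl member one of -79.8 kcal/mol; the difference comes to 7.0 kcal/mol, and the lower value belongs to the ethoxy member. The reaction energies in free energy are -69.6 kcal/mol (the ethoxy member) and -63.7 kcal/mol (the methyl member); the ethoxy member's reaction energy is the lower of the two, by 5.9 kcal/mol. The difference, the methyl member's reaction energy less the ethoxy member's, is itself a reaction energy: that of a formal exchange, the methyl member's reaction run forwards and the ethoxy member's run backwards. The step from electronic energy to free energy changes the reaction energy of the ethoxy member by +17.2 kcal/mol and that of the methyl member by +16.1 kcal/mol; that takes the difference from +7.0 kcal/mol to +5.9 kcal/mol: a change of 1.1 kcal/mol. The count for this class covers 434 pairs built from 325 reactions: a reaction energy shifts by 17.2 kcal/mol in the median, a difference by 0.4 kcal/mol (sizes only); eight in ten differences change by 0.9 kcal/mol at most; a lower member can be named in electronic energy in 229 pairs: in free energy the same member is lower in 205, the other in none, and the call is too close in 24; this pair was itself counted for the class. If a pair is a new one of this class, carry the difference in electronic energy over unchanged; eight times out of ten the difference in free energy lies within 0.9 kcal/mol of that; the ranking is kept in 205 of 229 ranked pairs; single reaction energies are shifted at least twice as much, 17.2 kcal/mol against 0.4 kcal/mol in the median; agreement between the two settings is counted; the accuracy of the harmonic treatment is a separate matter. This pair's own difference changes by 1.1 kcal/mol between the two settings, outside the rule's 0.9 kcal/mol; the ranking is the same both times: the ethoxy member lies lower in electronic energy and in free energy.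

How often such an estimate holds was counted on some computed cases of the class; for further cases it may hold less often.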